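`Fc1ccc([C:2]#[N+:9][O-:4])cc1.C[C:5]#[CH:3]>>C[c:5]1[c:2](-c2ccc(F)cc2)[n:9][o:4][cH:3]1`

`Fc1ccc([C:2]#[N+:9][O-:4])cc1.CCO[C:5]#[CH:3]>>CCO[c:5]1[c:2](-c2ccc(F)cc2)[n:9][o:4][cH:3]1`

The two reactions drawn here belong to one class: read from left to right, each is a 1,3-dipolar cycloaddition of a nitrile oxide to an alkyne.

Both the methyl member and the ethoxy member start from the same nitrile oxide, `Fc1ccc([C:2]#[N+:9][O-:4])cc1`. Its chain runs C2, N9, O4: C2 is triple-bonded to N9, N9 carries a formal positive charge and O4 a formal negative charge, and C2 bears a phenyl ring with a fluorine atom para to C2. The partner is a terminal alkyne in each case, with the hydrogen on C3 and the substituent on C5. In the methyl member this alkyne is propyne, `C[C:5]#[CH:3]`; in the ethoxy member it is ethoxyethyne, `CCO[C:5]#[CH:3]`. Two bonds form in both reactions: C2-C5 joins the nitrile oxide carbon to the substituted alkyne carbon, and O4-C3 joins the nitrile oxide oxygen to the terminal alkyne carbon. No bond breaks in the drawing. C2-N9 drops to a double bond, and C5-C3 drops to a double bond. The one group that is changed stands on C5: a methyl group in the methyl member, and in the ethoxy member an ethoxy group attached through its oxygen. C5 gains a bond, C2-C5, which places the changed group directly on a reacting atom. The products are isoxazoles, each with a five-membered ring running O4, N9, C2, C5, C3: `C[c:5]1[c:2](-c2ccc(F)cc2)[n:9][o:4][cH:3]1` for the methyl member and `CCO[c:5]1[c:2](-c2ccc(F)cc2)[n:9][o:4][cH:3]1` for the ethoxy member. In each, the fluorophenyl ring stands on C2 and the hydrogen on C3.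

The barriers are given in electronic energy, all of them at B3LYP-D3(BJ)/def2-SVP; for either member a barrier is the height above the separated molecules; the energies in both media rest on the geometries optimised in the gas phase; two barriers that lie 1.0 kcal/mol or less apart count as too close to call.

For the methyl member the barrier in the gas phase is 13.0 kcal/mol, for the ethoxy member it is 11.4 kcal/mol: the ethoxy member has the lower barrier, by 1.6 kcal/mol.

In a conductor-like polarizable continuum model of acetonitrile, the methyl member has a barrier of 14.6 kcal/mol and the ethoxy member one of 14.1 kcal/mol; with 0.5 kcal/mol between the two, the barriers are too close to call.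

The change from the gas phase to the conductor-like model of acetonitrile moves the methyl member's barrier by +1.6 kcal/mol and the ethoxy member's by +2.7 kcal/mol; the gap, the ethoxy member's barrier less the methyl member's, goes from -1.6 kcal/mol to -0.5 kcal/mol: a move of 1.1 kcal/mol.

With 244 pairs of 171 reactions of this class counted, the median size of a barrier's move is 2.0 kcal/mol, that of a gap's move 0.4 kcal/mol; 0.9 kcal/mol or less is the move of eight gaps in ten; of the 130 pairs with a called gap in the gas phase the order is the same in the conductor-like model of acetonitrile for 107, the other way round for none and too close to call for 23; this pair is among those counted.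

Should a further pair of this class come up, the gap in the conductor-like model of acetonitrile is usually found within 0.9 kcal/mol of the gap in the gas phase; a barrier by itself moves by 2.0 kcal/mol in the median, at least twice as far as a gap (0.4 kcal/mol); these numbers are on the change of medium alone, not on how true the continuum model is.

For this pair the gap's move is 1.1 kcal/mol: beyond the 0.9 kcal/mol that covers eight cases of ten; the ethoxy member has the lower barrier in the gas phase; in the conductor-like model of acetonitrile the two are too close to call.

How often such an estimate holds was counted on some computed cases of the class; for further cases it may hold less often.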